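Before anything else, look at what the drawing carries: `C[C:7]1=[CH:2]C[CH:5]=[CH:3]1.FC[CH:9]=[O:8]>>C[C:7]1=[CH:3][C@@H:5]2C[C@H:2]1[C@@H:9](CF)[O:8]2`. A methyl group sits on C7, next to C2 in the five-membered ring, and a methylene group links C2 and C5. The aldehyde carbon C9 carries a fluoromethyl group.

The step drawn here, read from left to right, is a hetero-Diels-Alder reaction of a diene with a heterodienophile.

What has to change? C2-C9 forms, and C5-O8 forms. In the same step C7-C3 rises to a double bond, while C2-C7, C3-C5 and C9-O8 each drop to a single bond. The reacting atoms form a ring of six atoms at the transition state, in an exo approach.

What may be asked of the structures alone? The forecaster reasoned that a carbonyl group would be a poor partner for a hydrocarbon diene, given its strong and polarized carbon-oxygen pi bond. The forecaster reasoned that the methyl group should push electron density toward C2, and that the fluoromethyl group should make C9 more electrophilic. It expected a barrier somewhat above that of a normal all-carbon addition to a cyclopentadiene. The forecaster reasoned that a strong carbonyl pi bond would be given up and that the new ring system would cost energy. It expected a modestly exothermic step, but mistakenly had the two new sigma bonds repay this cost only in part, when an exothermic step needs them to more than repay it.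

How high is the saddle point, then, and what exactly would a number for it mean? Unless the sentence names something else, read every energy as electronic energy at ωB97M-V/def2-TZVP on geometries from B3LYP-D3(BJ)/def2-SVP in the gas phase and every barrier as measured from the separated molecules. The calculation finds a barrier that comes to 16.3 kcal/mol above the separated molecules, in electronic energy at ωB97M-V/def2-TZVP//B3LYP-D3(BJ)/def2-SVP in the gas phase. The blind forecast of 22.0 kcal/mol for the barrier in electronic energy above the separated molecules at ωB97M-V/def2-TZVP//B3LYP-D3(BJ)/def2-SVP in the gas phase lies 5.7 kcal/mol over the calculated value.

Is that bare electronic figure the one to quote? With zero-point energy counted, the same saddle point has a barrier that comes to 18.9 kcal/mol above the separated molecules, in electronic energy with zero-point energy at ωB97M-V/def2-TZVP//B3LYP-D3(BJ)/def2-SVP in the gas phase. Enthalpy comes next, with a barrier that comes to 17.9 kcal/mol above the separated molecules, in enthalpy at ωB97M-V/def2-TZVP//B3LYP-D3(BJ)/def2-SVP in the gas phase. What of free energy? The harmonic treatment gives a barrier that comes to 32.0 kcal/mol above the separated molecules, in free energy (harmonic, 1 atm) at ωB97M-V/def2-TZVP//B3LYP-D3(BJ)/def2-SVP in the gas phase.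

Can soft vibrations be trusted in that treatment? The treatment of low modes after Grimme gives each vibration an entropy between that of a harmonic oscillator and that of a free rotor, closer to the rotor the softer the vibration, while zero-point energy and enthalpy stay harmonic. With it the calculation arrives at a barrier that comes to 32.2 kcal/mol above the separated molecules, in free energy (low modes after Grimme, 1 atm) at ωB97M-V/def2-TZVP//B3LYP-D3(BJ)/def2-SVP in the gas phase.

And the standard state? On the other one, the harmonic treatment gives a barrier that comes to 30.1 kcal/mol above the separated molecules, in free energy (harmonic, 1 M) at ωB97M-V/def2-TZVP//B3LYP-D3(BJ)/def2-SVP in the gas phase. The treatment of low modes there gives a barrier that comes to 30.3 kcal/mol above the separated molecules, in free energy (low modes after Grimme, 1 M) at ωB97M-V/def2-TZVP//B3LYP-D3(BJ)/def2-SVP in the gas phase.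

Where does the step lead? The path shows a reaction energy that comes to -9.8 kcal/mol between the minima at the two ends of the path, in electronic energy at ωB97M-V/def2-TZVP//B3LYP-D3(BJ)/def2-SVP in the gas phase. The same path also shows a reaction energy that comes to -5.4 kcal/mol between the minima at the two ends of the path, in electronic energy at B3LYP-D3(BJ)/def2-SVP in the gas phase. The two sides show a reaction energy that comes to -15.1 kcal/mol between the separate, relaxed molecules of the two sides, in electronic energy at ωB97M-V/def2-TZVP//B3LYP-D3(BJ)/def2-SVP in the gas phase. The blind forecast of -14.0 kcal/mol for the reaction energy in electronic energy between the separate, relaxed molecules of the two sides at ωB97M-V/def2-TZVP//B3LYP-D3(BJ)/def2-SVP in the gas phase lies 1.1 kcal/mol over the calculated value and counts as a hit.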